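Before any numbers, I look at what sits on the atoms that react. The first partner is `CC(=O)[N-:4][N+:7](C)=[CH2:1]`. N4 carries an acetyl group and a formal negative charge. N7, its neighbour, carries a methyl group and a formal positive charge, and a double bond ties it to C1, a plain methylene end with two hydrogens. The second partner is `COC(=O)C[C:9]#[CH:6]`. Its triple bond stands at the end of the chain: C6 carries one hydrogen, and C9 carries a methylene group that leads on to the methyl ester. The ester group sits one carbon away from C9, so it is bonded to neither reacting carbon.

The step as drawn is `CC(=O)[N-:4][N+:7](C)=[CH2:1].COC(=O)C[C:9]#[CH:6]>>COC(=O)C[C:9]1=[CH:6][N:4](C(C)=O)[N:7](C)[CH2:1]1`. The step drawn here, read from left to right, is a 1,3-dipolar cycloaddition of an azomethine imine to an alkyne.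

The new bonds are C1-C9 and N4-C6. C1-N7 drops to a single bond. C9-C6, a triple bond on the left, stands as a double bond on the right. The acetyl group stays on N4, the methyl group stays on N7, and neither nitrogen has a formal charge in the drawn product. That product, `COC(=O)C[C:9]1=[CH:6][N:4](C(C)=O)[N:7](C)[CH2:1]1`, holds a five-membered ring. Each ring atom can be traced back: C1, N7 and N4 come from the first partner, C6 and C9 from the second. The methylene group on C9 and its ester come through unchanged, and C6 keeps its hydrogen.

By bond order is meant the Wiberg bond order in the IAO basis. The drawing leaves open where the transition state lies, how high it stands and how far the new bonds have come by then. What follows is electronic energy at B3LYP-D3(BJ)/def2-SVP in the gas phase, with each barrier counted from the complex of the two partners, wherever nothing else is named.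

Now watch C1 against C9 and N4 against C6. 3% of the way along the stretch of the path in which the bonds change, the electronic energy at B3LYP-D3(BJ)/def2-SVP in the gas phase lies 7.3 kcal/mol above the complex of the two partners; C1-C9 measures 2.77 Å (bond order 0.06), N4-C6 measures 2.54 Å (0.07).

Where does the transition state lie? The transition state is reached at 35% of the stretch of the path in which the bonds change. How high does it stand? In the calculation the climb comes out as a 12.4 kcal/mol barrier at B3LYP-D3(BJ)/def2-SVP in the gas phase, in electronic energy, above the complex of the two partners, with a 16.4 kcal/mol barrier at ωB97M-V/def2-TZVP//B3LYP-D3(BJ)/def2-SVP in the gas phase, in electronic energy, above the complex of the two partners beside it. How far have the forming bonds come there? The two forming bonds have made 25% of their change in bond order at the transition state, on average: by that measure (under 40% early, over 60% late) it is early; where it lies on the way, in per cent of the stretch, is another measure.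

Now back to C1-C9 and N4-C6. 75% of the way along the stretch of the path in which the bonds change, the electronic energy at B3LYP-D3(BJ)/def2-SVP in the gas phase lies 15.1 kcal/mol below the complex of the two partners; C1-C9 measures 1.68 Å (bond order 0.86), N4-C6 measures 1.86 Å (0.75).

The point at 75% of that stretch is not the path's end: its energy stands 42.6 kcal/mol above the minimum at the product end of the path. The step has a -57.7 kcal/mol reaction energy at B3LYP-D3(BJ)/def2-SVP in the gas phase, in electronic energy, between the minima at the two ends of the path.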